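In the reactant `N#C[C:2]1=[C:11](C#N)[C@H:8]2[CH2:3][CH2:9][C@@H:7]1[CH:4]=[C:5]2c1ccccn1`, cyano groups sit on C2 and on C11, the two ends of one carbon-carbon double bond. A pyridyl group, joined through the ring carbon next to its nitrogen, sits on C5, one end of a second double bond; the other end of that bond, C4, bears a hydrogen. C7 and C8 are the bridgeheads, and each bears one hydrogen and no other group. C7 is bonded to C2, C4 and C9, and C8 is bonded to C11, C5 and C3. The third bridge between them consists of the two methylene carbons C3 and C9, which carry no substituent. The reaction as drawn is `N#C[C:2]1=[C:11](C#N)[C@H:8]2[CH2:3][CH2:9][C@@H:7]1[CH:4]=[C:5]2c1ccccn1>>N#C[c:2]1[c:11](C#N)[cH:8][c:5](-c2ccccn2)[cH:4][cH:7]1.[CH2:3]=[CH2:9]`. As drawn, from left to right, this step is a retro-Diels-Alder loss of an alkene from a bicyclooctadiene to an arene. Two bonds break, C8-C3 and C7-C9, and these are the two links that tie the saturated bridge to the bridgeheads. C3 and C9 stay bonded to each other, and C9-C3 rises to a double bond. This bridge departs as ethene, `C=C`. The other six carbons, C2, C11, C8, C5, C4 and C7, already form a six-membered ring in the reactant, with two double bonds and two saturated bridgeheads. In this ring, C8-C11, C8-C5, C2-C7 and C7-C4 gain double-bond character. C11-C2 and C4-C5 cease to be localised double bonds. The new benzene ring of `N#C[c:2]1[cH:7][cH:4][c:5](-c2ccccn2)[cH:8][c:11]1C#N` carries its cyano groups on the neighbouring atoms C2 and C11 and its pyridyl group on C5, across the ring from C2. Geometries from B3LYP-D3(BJ)/def2-SVP; on them electronic energies in the gas phase, barriers from the reactant at its lowest located minimum. The barrier of this step: 33.1 kcal/mol at M06-2X/def2-TZVP; 36.3 kcal/mol at ωB97M-V/def2-TZVP; the move, +3.2 kcal/mol. Over 112 steps of the class, computed alike, that change has a median of +3.2 kcal/mol; its middle eight tenths run from +2.9 kcal/mol to +3.5 kcal/mol: this step lies inside that span. In eight of ten or more of these steps the class's median, added to the barrier at M06-2X/def2-TZVP, gave the barrier at ωB97M-V/def2-TZVP to within 0.3 kcal/mol: on a next step of the class computed alike allow for that much. For this step too the sum came within the allowance: 36.3 kcal/mol, 0.0 kcal/mol from its barrier at ωB97M-V/def2-TZVP; taken as it is, the barrier at M06-2X/def2-TZVP misses that at ωB97M-V/def2-TZVP by 3.2 kcal/mol; this step is itself among the 112 steps counted.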